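Which groups sit on the reacting atoms of `COC(=O)[C@@:2]12[CH:9]=[CH:4][C@@H:8]([C:11](=O)[O:7]1)[CH:10]=[C:3]2C>>COC(=O)[c:2]1[cH:9][cH:4][cH:8][cH:10][c:3]1C.O=[C:11]=[O:7]`? On the left, C2 carries the methyl ester group and O7, and its neighbour C3 carries a methyl group. C8 carries one hydrogen and C11, and C11 is a carbonyl carbon bonded to O7.

As drawn, from left to right, this step is a retro-Diels-Alder loss of carbon dioxide from the bicyclic adduct of a 2-pyrone and an alkyne.

What is the molecule on the left? It is a bicyclic lactone with C2 and C8 as its bridgeheads. Three bridges of two atoms link them: C9 and C4, joined by a double bond; C3 and C10, joined by a double bond; and O7 and C11, the lactone link.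

What stands on the right? There are two separate molecules: methyl ortho-methylbenzoate, whose benzene ring holds the bridgeheads and both carbon bridges, and carbon dioxide, made of C11, O7 and the carbonyl oxygen.

Which bonds are gone, and which are new? C8-C11 and C2-O7 break, and no bond forms between atoms that are apart on the left. O7-C11 rises to a double bond. C8-C4, C8-C10, C9-C2 and C2-C3, drawn single on the left, gain double-bond character in the benzene ring. C4-C9 and C10-C3, drawn double on the left, become bonds of that ring.

All energies are electronic energies in the gas phase; by reaction energy is meant the difference between the separate, relaxed molecules of the two sides; the two levels differ in how the energy is computed, not in the structures: the geometries are those of B3LYP-D3(BJ)/def2-SVP. The reaction energy of this step is -49.0 kcal/mol at M06-2X/def2-TZVP, -46.0 kcal/mol at ωB97M-V/def2-TZVP, a shift of +3.0 kcal/mol. Among the 367 steps counted for this class, the shift has a median of +2.7 kcal/mol, eight of ten from +2.4 kcal/mol to +3.2 kcal/mol; this step, one of those counted, lies inside that span. For a further step in this class, the reaction energy at ωB97M-V/def2-TZVP is estimated as the one at M06-2X/def2-TZVP plus 2.7 kcal/mol, with a margin of 0.5 kcal/mol, that span's farthest reach from its median; such a margin covers the move from one level to the other and says nothing of the error left at the second. Worked on this step, -49.0 kcal/mol plus 2.7 kcal/mol makes -46.3 kcal/mol; at ωB97M-V/def2-TZVP the calculation gives -46.0 kcal/mol, 0.3 kcal/mol away, inside the margin.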